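What do the drawn structures show at the reacting atoms? In `C[C:2]#[N+:8][CH2-:3]` the carbon C2 bears a methyl group and is joined to the positively charged N8, and on the other side of N8 sits the methylene C3 with its negative formal charge. In `CO/[CH:4]=[CH:7]/C=O` a methoxy group stands on C4 and an aldehyde group on C7. The product `CO[C@@H:4]1[C:2](C)=[N:8][CH2:3][C@H:7]1C=O` is a five-membered ring. C2-C4 forms and C3-C7 forms in the same step.

What would one expect of the climb from the structures alone? The forecaster reasoned that a dipole of this kind is high in energy and very nucleophilic, so that its additions to activated alkenes should cost few kilocalories. It thought that C4 is the electrophilic end of the alkene and, probably mistakenly, that C3 is the nucleophilic end of the dipole (in such a nitrile ylide that is usually the nitrile carbon, C2), so that on this premise the given pairing of C3 with C7 should be the electronically poorer one. The forecaster argued that the methoxy group would make the alkene a weaker acceptor. The climb was expected to lie above that of a plain acceptor alkene.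

And the energy of the whole reaction? The forecaster reasoned that two strong sigma bonds would replace weak pi bonding, and it thought that losing the conjugation of the aldehyde with the alkene would trim the release slightly.

How high is the saddle point in which the aldehyde group is s-cis to the reacting double bond beside it? A convention comes before any energy: unless something else is named, an energy here is an electronic energy at ωB97M-V/def2-TZVP on geometries from B3LYP-D3(BJ)/def2-SVP in the gas phase, and a barrier is counted from the separated molecules. The calculation finds a barrier of 2.5 kcal/mol in electronic energy above the separated molecules at ωB97M-V/def2-TZVP//B3LYP-D3(BJ)/def2-SVP in the gas phase. On the height of the saddle point: the blind forecast of 11.0 kcal/mol for the barrier in electronic energy above the separated molecules at ωB97M-V/def2-TZVP//B3LYP-D3(BJ)/def2-SVP in the gas phase was 8.5 kcal/mol too high. For the ring closure as a whole, the result is a -68.3 kcal/mol reaction energy in electronic energy between the separate, relaxed molecules of the two sides at ωB97M-V/def2-TZVP//B3LYP-D3(BJ)/def2-SVP in the gas phase. The blind forecast of -50.0 kcal/mol for the reaction energy in electronic energy between the separate, relaxed molecules of the two sides at ωB97M-V/def2-TZVP//B3LYP-D3(BJ)/def2-SVP in the gas phase was 18.3 kcal/mol too high.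

What does the same saddle point give in other kinds of energy? With vibrations included there is a barrier of 3.5 kcal/mol in electronic energy with zero-point energy above the separated molecules at ωB97M-V/def2-TZVP//B3LYP-D3(BJ)/def2-SVP in the gas phase. Next comes a barrier of 3.0 kcal/mol in enthalpy above the separated molecules at ωB97M-V/def2-TZVP//B3LYP-D3(BJ)/def2-SVP in the gas phase. The step to free energy is a different matter: going from electronic energy to free energy (harmonic, 1 atm) at B3LYP-D3(BJ)/def2-SVP in the gas phase raises the barrier, counted from the separated molecules, by 13.1 kcal/mol. The outcome is a barrier of 15.6 kcal/mol in free energy (harmonic, 1 atm) above the separated molecules at ωB97M-V/def2-TZVP//B3LYP-D3(BJ)/def2-SVP in the gas phase. Treating the low modes separately leads to a barrier of 16.2 kcal/mol in free energy (low modes after Grimme, 1 atm) above the separated molecules at ωB97M-V/def2-TZVP//B3LYP-D3(BJ)/def2-SVP in the gas phase.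

Which standard state applies? For dissolved species a free energy is referred to a concentration of one mole per litre for each species, where the gas convention refers it to a pressure of one atmosphere. On that footing the computed value is a barrier of 13.7 kcal/mol in free energy (harmonic, 1 M) above the separated molecules at ωB97M-V/def2-TZVP//B3LYP-D3(BJ)/def2-SVP in the gas phase.

What do other levels say on the same geometries? Side by side, with the saddle point and the minima on both sides kept as optimised at B3LYP-D3(BJ)/def2-SVP, the barrier in electronic energy above the separated molecules in the gas phase comes to -0.8 kcal/mol at B3LYP-D3(BJ)/def2-SVP, 6.4 kcal/mol at B3LYP/6-31G(d), 0.8 kcal/mol at M06-2X/6-311+G(d,p), 1.1 kcal/mol at ωB97X-D/def2-SVP and 2.5 kcal/mol at ωB97M-V/def2-TZVP. Against the geometry's own level, in electronic energy in the gas phase, the change from B3LYP-D3(BJ)/def2-SVP to B3LYP/6-31G(d)//B3LYP-D3(BJ)/def2-SVP raises the barrier, counted from the separated molecules, by 7.2 kcal/mol.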